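Notes on this one, starting from the drawing. In `N[c:5]1[n:3]o[cH:9][cH:1]1>>N[C:5]1=[CH:1][C@@H:9]2O[N:3]12` the amino group sits on C5, and C5 has N3 and C1 as its ring neighbours. C1 and C9 each carry one hydrogen, N3 carries none, and the ring oxygen stands between N3 and C9.

In this step a carbon-nitrogen bond forms, an aromatic carbon-carbon bond becomes a double bond, an aromatic carbon-carbon bond becomes a single bond, an aromatic carbon-nitrogen bond becomes a single bond, an aromatic carbon-oxygen bond becomes a single bond and an aromatic nitrogen-oxygen bond becomes a single bond; the steps of its class, steps that start from one molecule, taken from two public data sets and computed anew, all share this pattern of bonds between the same elements. The sorting looks at the changing bonds and at which of them share an atom, at nothing beyond in the molecule; the members hold up to 10 non-hydrogen atoms.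

The reactant `N[c:5]1[cH:1][cH:9]o[n:3]1` is one neutral molecule: a five-membered aromatic ring running C5, N3, oxygen, C9, C1, with the amino group as its single substituent. N3 and C9 are both bonded to the oxygen and have no bond to each other as drawn. N3-C9 is the new bond, and it runs across the ring, joining the two atoms on either side of the oxygen. C9-C1 drops to a single bond. C5-C1 rises to a double bond. C5-N3 drops to a single bond. The product `N[C:5]1=[CH:1][C@@H:9]2O[N:3]12` is an isomer of the reactant with two rings sharing the new bond: a three-membered ring of N3, oxygen and C9, and a four-membered ring of N3, C9, C1 and C5. N3 now bears three single bonds, to oxygen, C5 and C9. C9 is now a stereocentre bearing hydrogen, oxygen, N3 and C1, drawn with one defined configuration. C5 bears the amino group at one end of the new double bond, and C1 bears its hydrogen at the other.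

In this class one molecule passes through the saddle point; its barriers here are measured from the minimum at the reactant end of the path, at B3LYP-D3(BJ)/def2-SVP, on that level's own geometries and harmonic frequencies, the gas ideal at 1 atm, 298.15 K. A free energy of activation holds more than the electronic barrier: the changes in zero-point energy and thermal enthalpy, and the entropy change times minus the temperature. This step has an electronic barrier of 93.7 kcal/mol; in free energy it stands at 89.9 kcal/mol: a correction of -3.8 kcal/mol. Taken alone the entropy term amounts to -0.7 kcal/mol; with one molecule, translation is kept and rotation nearly so, and what changes is vibration. 32 steps counted for the class: a median correction of -3.5 kcal/mol, four in five between -4.0 kcal/mol and -2.4 kcal/mol; this step's correction lies inside that range. A margin of 1.1 kcal/mol around the electronic barrier less 3.5 kcal/mol took in at least four in five of these steps: keep it for a further step. The rule's answer for this step is 90.2 kcal/mol, the calculated barrier 89.9 kcal/mol; they part by 0.3 kcal/mol: inside the margin.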